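On seeing `C=[CH:7][O:5][C:6](=O)[NH:9]N`, the forecaster thought of a vinyl group that would move from the ester oxygen O5 to the nitrogen N9. The drawn products are `O=[C:6]=[O:5]` and `C=[CH:7][NH:9]N`. As drawn, N9-C7 forms, C7-O5 breaks and N9-C6 breaks, and the reacting atoms C7, O5, C6 and N9 form a ring of four atoms at the transition state.

How high would the barrier be? The forecaster reasoned that so small a ring would leave poor overlap between the lone pair on nitrogen and the vinyl carbon while the nitrogen was still tied to the carbonyl carbon. It thought that the neighbouring amino group should make the nitrogen a decent nucleophile, and that the place of the vinyl carbon in an enol ester should help somewhat. The forecaster argued that the release of carbon dioxide should pull the product side down. Weighing these against each other, it guessed a barrier beyond what a reaction at room temperature could pass.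

What would the geometry look like? The forecaster pictured the breaking carbon-oxygen bond as stretched well past its ester length. It expected the forming carbon-nitrogen bond to be somewhat longer still, and it reasoned that bond making at the vinyl carbon would trail slightly after bond breaking.

Where on the path would the transition state lie? The forecaster reasoned that the energy released should be offset by a ring with both bonds roughly midway in their change, so it guessed a central transition state.

Now to the optimised structures, beginning with the new bond. The saddle point has N9-C7 measuring 1.82 Å at the transition state, on the way to N9-C7 measuring 1.39 Å at the product end of the path. For that distance, the blind forecast of 2.05 Å for N9-C7 at the transition state was 0.23 Å too long.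

The bond from the vinyl carbon to oxygen comes next. It starts with C7-O5 measuring 1.37 Å at the reactant end of the path, and the saddle point shows C7-O5 measuring 1.78 Å at the transition state. The forecast of 1.95 Å for C7-O5 was 0.17 Å too long.

The third bond of the ring links the nitrogen to the carbonyl carbon. The calculation finds N9-C6 measuring 1.37 Å at the reactant end of the path and N9-C6 measuring 1.50 Å at the transition state.

What does the climb cost? A word on conventions is needed here: barriers are counted from the minimum at the reactant end of the path; unless something else is named they are given in electronic energy, in the gas phase, at ωB97M-V/def2-TZVP//B3LYP-D3(BJ)/def2-SVP. The passage through the ring of four atoms comes with a barrier of 57.0 kcal/mol in electronic energy above the minimum at the reactant end of the path at ωB97M-V/def2-TZVP//B3LYP-D3(BJ)/def2-SVP in the gas phase. As to this height, the blind forecast of 48.0 kcal/mol for the barrier in electronic energy above the minimum at the reactant end of the path at ωB97M-V/def2-TZVP//B3LYP-D3(BJ)/def2-SVP in the gas phase was 9.0 kcal/mol too low. The step as a whole has a -11.5 kcal/mol reaction energy in electronic energy between the minima at the two ends of the path at ωB97M-V/def2-TZVP//B3LYP-D3(BJ)/def2-SVP in the gas phase.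

How far have the bonds come at the saddle point? For this question the charges are IAO charges and the bond orders are of Wiberg's kind, in the IAO basis, at B3LYP-D3(BJ)/def2-SVP. In these terms N9-C7 has covered 47% of the way to its product bond order at the transition state, and C7-O5 has covered 50% of the way to its product bond order. For the bond that frees the carbon dioxide, N9-C6 has covered 29% of the way to its product bond order. The bond inside the departing fragment shows a C6-O5 bond order of 1.30. Over the ring, on average the three forming and breaking bonds stand at 42% of their change in bond order. Concerning the position on the path, the blind forecast that the transition state would be central holds: this is a central transition state.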